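The exam question asks, for the reaction `C[C:8]#[N+:4][CH-:10]/[C:6](C)=[C:9](/c1ccc(Br)cc1)[CH3:1]>>C/[CH:8]=[N:4]/[CH:10]=[C:6](/C)[C:9](c1ccc(Br)cc1)=[CH2:1]`, which bonds change, where the transition state lies and how high the barrier stands.

Reading the left side, C8 is the nitrile carbon and carries a methyl group, and its neighbour N4 bears the positive charge. N4 is joined to C10, which holds one hydrogen and the negative charge. C10 is joined to C6, and C6 carries a methyl group and is double-bonded to C9. C9 carries the bromophenyl group and the methyl carbon C1, and H1 is one of the hydrogens on C1. The right side has the former H1 on C8, a methylene end at C1, and neither formal charge. C10 keeps its one hydrogen on the right, and C6 stands in a double bond to C10 while C9 stands in one to C1. The bromophenyl group stays on C9, and the methyl groups stay on C8 and C6. The chain between the two carbons that exchange H1 runs C1, C9, C6, C10, N4, C8.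

H1-C8 forms and H1-C1 breaks. In the drawing, C1-C9 rises to a double bond, C6-C10 rises to a double bond, C9-C6 drops to a single bond, and N4-C8 drops from a triple to a double bond. The step drawn here, read from left to right, is a [1,6] shift of hydrogen from a methyl group, cis to the dipole on the far carbon of the vinyl group, to the nitrile carbon of a C-vinyl nitrile ylide, giving a 2-azatriene.

For the numbers, here the level is B3LYP-D3(BJ)/def2-SVP in the gas phase, energies are told in electronic energy and a barrier is measured from the minimum at the reactant end of the path, save where something else is named. By bond order is meant the Wiberg bond order in the IAO basis.

Where does the transition state lie? The transition state lies at 56% of the stretch of the path in which the bonds change. The bonds to read there are H1-C8 and H1-C1: the point at 56% of the stretch of the path in which the bonds change has an electronic energy at B3LYP-D3(BJ)/def2-SVP in the gas phase of 9.1 kcal/mol above the minimum at the reactant end of the path, with 1.45 Å for H1-C8 (bond order 0.37), 1.29 Å for H1-C1 (0.56).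

How high is the barrier? The calculation arrives at a 9.1 kcal/mol barrier at B3LYP-D3(BJ)/def2-SVP in the gas phase, in electronic energy, above the minimum at the reactant end of the path. Beside it stands a 12.5 kcal/mol barrier at ωB97M-V/def2-TZVP//B3LYP-D3(BJ)/def2-SVP in the gas phase, in electronic energy, above the minimum at the reactant end of the path.

How far in bond order have the two bonds at H1 come at the transition state? At the transition state the two forming and breaking bonds stand, on average, at 40% of their change in bond order; under 40% counts as early and over 60% as late, so it is central; the per cent of the stretch measures something else, the place on the way. The path has a single stage.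

Then the bonds to read are again H1-C1 and H1-C8: the point at 99% of the stretch of the path in which the bonds change has an electronic energy at B3LYP-D3(BJ)/def2-SVP in the gas phase of 6.7 kcal/mol below the minimum at the reactant end of the path, with 1.10 Å for H1-C8 (bond order 0.87), 2.02 Å for H1-C1 (0.04).

At 99% of that stretch the path is not yet at its end: the energy there lies 13.8 kcal/mol above the minimum at the product end of the path. The step has a -20.5 kcal/mol reaction energy at B3LYP-D3(BJ)/def2-SVP in the gas phase, in electronic energy, between the minima at the two ends of the path.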